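Start from the drawings. The azide `N#CC[N:3]=[N+:1]=[N-:5]` has N3 bonded to a methylene group that carries a cyano group; N1 is the middle nitrogen with the formal positive charge, and N5 is the free end with the formal negative charge. The alkene `NC(=O)[CH:6]=[CH2:4]` has C4 as its unsubstituted methylene end, while C6 carries the primary amide group. The product `N#CC[N:3]1[N:1]=[N:5][C@H:6](C(N)=O)[CH2:4]1` is a five-membered ring.

What has to happen to get there? N3-C4 forms and N5-C6 forms, both in this same step. C4-C6 and N1-N3 each drop to a single bond. So the substituted nitrogen ends up on the methylene carbon, and the free nitrogen end ends up on the carbon that bears the amide. At the saddle point the reacting atoms form a ring of five atoms, and the amide carbonyl group is s-cis to the reacting C4-C6 double bond.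

The saddle point and the minima on both sides were optimised at B3LYP-D3(BJ)/def2-SVP in the gas phase. All other levels are single points on those structures. Questions for these notes: how high is the barrier at the level of the geometries, what does the dispersion term contribute to it, and how does the number differ once another level is put on the same structures?

Convention before any energy: barriers are counted from the separated molecules; unless something else is named they are given in electronic energy, in the gas phase, at B3LYP-D3(BJ)/def2-SVP.

Shifts before absolute values. For the dispersion term, at B3LYP-D3(BJ)/def2-SVP, in electronic energy, the D3(BJ) dispersion term lowers the barrier, counted from the separated molecules, by 6.7 kcal/mol. Keeping the same method name and changing only the basis set, in electronic energy in the gas phase, the change from B3LYP-D3(BJ)/def2-SVP to B3LYP-D3(BJ)/def2-TZVP//B3LYP-D3(BJ)/def2-SVP raises the barrier, counted from the separated molecules, by 4.2 kcal/mol. Next level in my order: in electronic energy in the gas phase, the change from B3LYP-D3(BJ)/def2-SVP to M06-2X/def2-TZVP//B3LYP-D3(BJ)/def2-SVP raises the barrier, counted from the separated molecules, by 7.3 kcal/mol. And for the remaining one, in electronic energy in the gas phase, the change from B3LYP-D3(BJ)/def2-SVP to ωB97M-V/def2-TZVP//B3LYP-D3(BJ)/def2-SVP raises the barrier, counted from the separated molecules, by 5.5 kcal/mol.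

Now the barriers themselves, for quoting with the level attached: the barrier in electronic energy above the separated molecules in the gas phase, always with the saddle point and the minima on both sides as optimised at B3LYP-D3(BJ)/def2-SVP, comes to 8.8 kcal/mol at B3LYP-D3(BJ)/def2-SVP, 15.5 kcal/mol at B3LYP/def2-SVP, 13.0 kcal/mol at B3LYP-D3(BJ)/def2-TZVP, 16.1 kcal/mol at M06-2X/def2-TZVP and 14.3 kcal/mol at ωB97M-V/def2-TZVP.

Reaction energies get their own paragraph. How much energy separates the two sides? For the level of the geometries the calculation finds a -33.6 kcal/mol reaction energy in electronic energy between the separate, relaxed molecules of the two sides at B3LYP-D3(BJ)/def2-SVP in the gas phase. With the dispersion term left out, the result is a -27.6 kcal/mol reaction energy in electronic energy between the separate, relaxed molecules of the two sides at B3LYP/def2-SVP//B3LYP-D3(BJ)/def2-SVP in the gas phase. The single points on the same structures then yield a -26.4 kcal/mol reaction energy in electronic energy between the separate, relaxed molecules of the two sides at B3LYP-D3(BJ)/def2-TZVP//B3LYP-D3(BJ)/def2-SVP in the gas phase. After that comes a -32.4 kcal/mol reaction energy in electronic energy between the separate, relaxed molecules of the two sides at M06-2X/def2-TZVP//B3LYP-D3(BJ)/def2-SVP in the gas phase. To close the set, I note a -35.3 kcal/mol reaction energy in electronic energy between the separate, relaxed molecules of the two sides at ωB97M-V/def2-TZVP//B3LYP-D3(BJ)/def2-SVP in the gas phase.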